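In `c1ccc(C/[N:6]=[CH:1]/[CH:5]=[CH:7]\[CH3:8])cc1>>c1ccc(C[NH:6]/[CH:1]=[CH:5]\[CH:7]=[CH2:8])cc1`, H8-N6 forms and H8-C8 breaks. H8 starts as one of the three hydrogens on C8, the methyl carbon at one end of a chain of five atoms running N6, C1, C5, C7, C8. N6 stands at the other end of that chain, bears the benzyl group and carries no hydrogen in the reactant. The drawn structures also show how the chain has to change in the same step: C1-N6 drops to a single bond, C5-C1 rises to a double bond, C7-C5 drops to a single bond and C8-C7 rises to a double bond. The step drawn here, read from left to right, is a [1,5] sigmatropic shift of hydrogen from a methyl group, cis to the imine carbon and facing the lone pair of nitrogen, to the nitrogen of a 1-azadiene, giving a dienamine.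

The saddle point and the minima on both sides were optimised at B3LYP-D3(BJ)/def2-SVP in gas phase, and every other level named below is a single point on those geometries. How high is the barrier for carrying H8 from C8 to N6? How much does that number differ from one level to another? Here the level is B3LYP-D3(BJ)/def2-SVP in the gas phase, energies are told in electronic energy and a barrier is measured from the reactant at its lowest located minimum, save where something else is named.

For this passage of H8, the calculation finds a barrier of 26.8 kcal/mol at B3LYP-D3(BJ)/def2-SVP in the gas phase, in electronic energy, above the reactant at its lowest located minimum. Keeping the functional and taking another basis set, a single-point calculation on those geometries yields a barrier of 30.4 kcal/mol at B3LYP-D3(BJ)/6-31G(d)//B3LYP-D3(BJ)/def2-SVP in the gas phase, in electronic energy, above the reactant at its lowest located minimum. A further basis set on that functional brings a barrier of 28.9 kcal/mol at B3LYP-D3(BJ)/def2-TZVP//B3LYP-D3(BJ)/def2-SVP in the gas phase, in electronic energy, above the reactant at its lowest located minimum. A different functional with its own basis set returns a barrier of 26.8 kcal/mol at PBE0-D3(BJ)/def2-TZVP//B3LYP-D3(BJ)/def2-SVP in the gas phase, in electronic energy, above the reactant at its lowest located minimum. The next level on those geometries assigns the step a barrier of 29.9 kcal/mol at M06-2X/6-311+G(d,p)//B3LYP-D3(BJ)/def2-SVP in the gas phase, in electronic energy, above the reactant at its lowest located minimum. The remaining level completes the series with a barrier of 29.8 kcal/mol at ωB97X-D/6-311+G(d,p)//B3LYP-D3(BJ)/def2-SVP in the gas phase, in electronic energy, above the reactant at its lowest located minimum.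

What separates the two ends of the step, the imine and the dienamine, on these same geometries? The optimised minima carry a 1.7 kcal/mol reaction energy at B3LYP-D3(BJ)/def2-SVP in the gas phase, in electronic energy, between the reactant and the product, each at its lowest located minimum. The single points on those geometries start with a 6.2 kcal/mol reaction energy at B3LYP-D3(BJ)/6-31G(d)//B3LYP-D3(BJ)/def2-SVP in the gas phase, in electronic energy, between the reactant and the product, each at its lowest located minimum. Next in the series stands a 2.4 kcal/mol reaction energy at B3LYP-D3(BJ)/def2-TZVP//B3LYP-D3(BJ)/def2-SVP in the gas phase, in electronic energy, between the reactant and the product, each at its lowest located minimum. For the different functional, the pair shows a 2.2 kcal/mol reaction energy at PBE0-D3(BJ)/def2-TZVP//B3LYP-D3(BJ)/def2-SVP in the gas phase, in electronic energy, between the reactant and the product, each at its lowest located minimum. The next entry is a 2.3 kcal/mol reaction energy at M06-2X/6-311+G(d,p)//B3LYP-D3(BJ)/def2-SVP in the gas phase, in electronic energy, between the reactant and the product, each at its lowest located minimum. The series closes on a 2.7 kcal/mol reaction energy at ωB97X-D/6-311+G(d,p)//B3LYP-D3(BJ)/def2-SVP in the gas phase, in electronic energy, between the reactant and the product, each at its lowest located minimum.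

How large is each shift of the barrier against the level of the geometry? Taking the levels in the same order, in electronic energy in the gas phase, the change from B3LYP-D3(BJ)/def2-SVP to B3LYP-D3(BJ)/6-31G(d)//B3LYP-D3(BJ)/def2-SVP raises the barrier, counted from the reactant at its lowest located minimum, by 3.6 kcal/mol. For the saddle point of this hydrogen shift, in electronic energy in the gas phase, the change from B3LYP-D3(BJ)/def2-SVP to B3LYP-D3(BJ)/def2-TZVP//B3LYP-D3(BJ)/def2-SVP raises the barrier, counted from the reactant at its lowest located minimum, by 2.1 kcal/mol. With the different functional, in electronic energy in the gas phase, the change from B3LYP-D3(BJ)/def2-SVP to PBE0-D3(BJ)/def2-TZVP//B3LYP-D3(BJ)/def2-SVP moves the barrier, counted from the reactant at its lowest located minimum, by 0.0 kcal/mol: the two values count as about the same. On the same set of geometries, in electronic energy in the gas phase, the change from B3LYP-D3(BJ)/def2-SVP to M06-2X/6-311+G(d,p)//B3LYP-D3(BJ)/def2-SVP raises the barrier, counted from the reactant at its lowest located minimum, by 3.1 kcal/mol. For the remaining level, in electronic energy in the gas phase, the change from B3LYP-D3(BJ)/def2-SVP to ωB97X-D/6-311+G(d,p)//B3LYP-D3(BJ)/def2-SVP raises the barrier, counted from the reactant at its lowest located minimum, by 3.0 kcal/mol.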